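Start with the bonds, as drawn in `CC(=O)[CH:9]=[N+:1]=[N-:7].C[CH:8]=[S:2]>>CC(=O)[C@H:9]1[N:1]=[N:7][C@@H:8](C)[S:2]1`: two bonds form, C9-S2 and N7-C8, while C9-N1 drops to a single bond and S2-C8 drops to a single bond. As drawn, from left to right, this step is a 1,3-dipolar cycloaddition of a diazo compound to a thiocarbonyl group.

What are the two molecules? One is `CC(=O)[CH:9]=[N+:1]=[N-:7]`, the diazo compound. Its chain of three atoms runs C9, N1, N7: C9 is double-bonded to N1, and N1 is double-bonded to N7. N1 carries the formal plus charge and N7 carries the formal minus charge. What sits on C9? You find one hydrogen and an acetyl group, joined to C9 through its carbonyl carbon. The carbonyl group itself appears unchanged on the product side.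

The other molecule is `C[CH:8]=[S:2]`, which brings the thiocarbonyl group: C8 is double-bonded to S2, and C8 also bears one hydrogen and a methyl group.

Which ends meet? C9, at one end of the chain, takes S2 as its new partner, and N7, at the other end, takes C8. N1 gains no new partner and remains between C9 and N7. You will also see that N1-N7 is drawn as a double bond on each side of the arrow.

What is new in the product, `CC(=O)[C@H:9]1[N:1]=[N:7][C@@H:8](C)[S:2]1`? A five-membered ring closes through C9, N1, N7, C8 and S2, and it carries no formal charges. C9 now bears its hydrogen, its acetyl group, N1 and S2, while C8 bears its hydrogen, its methyl group, N7 and S2. Each of these two carbons is drawn as a stereocentre.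

Both barriers are electronic energies in the gas phase, counted from the separated molecules, on geometries from B3LYP-D3(BJ)/def2-SVP. 11.5 kcal/mol at B3LYP/def2-SVP, 3.9 kcal/mol at B3LYP-D3(BJ)/def2-SVP: this step's barrier moves by -7.6 kcal/mol between the two. For that change the class's median is -7.7 kcal/mol over 30 steps computed alike; eight of ten lie between -9.2 kcal/mol and -6.3 kcal/mol; this step lies inside that span. In eight of ten or more of these steps the class's median, added to the barrier at B3LYP/def2-SVP, gave the barrier at B3LYP-D3(BJ)/def2-SVP to within 1.5 kcal/mol: on a next step of the class computed alike allow for that much. On this step itself 11.5 kcal/mol with the median added gives 3.8 kcal/mol, 0.1 kcal/mol from the 3.9 kcal/mol at B3LYP-D3(BJ)/def2-SVP: within that allowance; with nothing added the two barriers lie 7.6 kcal/mol apart; this step is itself among the 30 steps counted.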